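`C/[CH:3]=[S+:7]/[O-:2].FC(F)[C:8]1=[CH:5]CCCC1`

Two bonds have to be made, C3-C5 and O2-C8, and the step that makes them is drawn as `C/[CH:3]=[S+:7]/[O-:2].FC(F)[C:8]1=[CH:5]CCCC1>>C[C@H:3]1[S:7][O:2][C@@:8]2(C(F)F)CCCC[C@@H:5]12`. Nothing in the drawing breaks outright; C3-S7 and C5-C8 each drop to a single bond. The step drawn here, read from left to right, is a 1,3-dipolar cycloaddition of a sulfine (a thiocarbonyl oxide) to an alkene. The ring that holds the reacting double bond sits under the dipole's middle atom, and the group on that ring's reacting carbon points away from that atom.

Start with what the drawing itself vouches for. C3 carries a methyl group and one hydrogen and is bound to S7. S7, with its formal positive charge, is bound to O2, which has the formal negative charge. C3 is the carbon end of the dipole and O2 its oxygen end. C8 carries the difluoromethyl group, C5 carries one hydrogen, and these two carbons are the ends of the double bond in a six-membered ring. Each new bond joins an end of the dipole to an end of that double bond: C3 goes to C5, and O2 goes to C8. S7-O2 is drawn single on both sides. The fluorine atoms stay on their carbon and the methyl group stays on C3. In the drawn product, a five-membered ring of sulfur, oxygen and three carbons shares one edge with the six-membered ring.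

Energies and distances lie outside the drawing, and a sceptic asks for them one at a time. Energies are given in electronic energy at B3LYP-D3(BJ)/def2-SVP in the gas phase, unless something else is named, and a barrier is counted from the complex of the two partners. By bond order is meant the Wiberg bond order in the IAO basis.

Where does the transition state lie? The transition state lies at 44% of the stretch of the path in which the bonds change.

A place on the path is only a percentage until the atoms are inspected there. What separates C3 from C5, and O2 from C8, at that place? 44% into the stretch of the path in which the bonds change, the electronic energy at B3LYP-D3(BJ)/def2-SVP in the gas phase stands at 17.3 kcal/mol above the complex of the two partners; C3-C5 is 2.17 Å long (bond order 0.41), O2-C8 is 2.17 Å long (0.29).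

And how high is that saddle point, stated as a barrier? The calculation finds a 17.3 kcal/mol barrier in electronic energy above the complex of the two partners at B3LYP-D3(BJ)/def2-SVP in the gas phase. Right beside it stands a 25.3 kcal/mol barrier in electronic energy above the complex of the two partners at ωB97M-V/def2-TZVP//B3LYP-D3(BJ)/def2-SVP in the gas phase.

A sceptic also wants the forming bonds judged as a pair. How far have C3-C5 and O2-C8 come at the transition state? The two forming bonds have made 36% of their change in bond order at the transition state, on average: by that measure (under 40% early, over 60% late) it is early; where it lies on the way, in per cent of the stretch, is another measure. Along the path the bonds change in one stage.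

The same four atoms, C3, C5, O2 and C8, deserve a second look. What do they show at the last point worth inspecting? 96% into the stretch of the path in which the bonds change, the electronic energy at B3LYP-D3(BJ)/def2-SVP in the gas phase stands at 19.4 kcal/mol below the complex of the two partners; C3-C5 is 1.62 Å long (bond order 0.95), O2-C8 is 1.61 Å long (0.84). At 96% of that stretch the path is not yet at its end: the energy there lies 14.0 kcal/mol above the minimum at the product end of the path. The step as drawn has a reaction energy of -33.4 kcal/mol in electronic energy between the minima at the two ends of the path at B3LYP-D3(BJ)/def2-SVP in the gas phase. The def2-SVP basis is too small for the bonds of oxidised sulfur. B3LYP-D3(BJ)/def2-SVP puts this step's reaction energy too low: on the same geometries ωB97M-V/def2-TZVP gives -28.0 kcal/mol.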